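Two molecules of the same fluoroketene, `O=[C:9]=[CH:6]F` and `O=[C:4]=[CH:8]F`, meet in this step. In each, a carbonyl carbon (C9 in one molecule, C4 in the other) is joined by a double bond to an oxygen atom on one side and by a double bond to a carbon atom on the other side. That neighbouring carbon, C6 or C8, bears one fluorine atom and one hydrogen atom. The product `O=[C:9]1[C@@H:6](F)[C:4](=O)[C@@H:8]1F` is a four-membered ring of carbon atoms in which the two carbonyl carbons stand opposite each other, each flanked by the two fluorine-bearing carbons.

The drawn structures fix which bonds must change. C6-C4 forms, and C9-C8 forms, so each fluorine-bearing carbon becomes attached to the carbonyl carbon of the other molecule. Within each molecule, C6-C9 drops to a single bond, and C8-C4 drops to a single bond. Both carbon-oxygen double bonds are drawn unchanged, and C6 and C8 become stereocentres in the ring.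

The saddle point and the minima on both sides of it were optimised at B3LYP-D3(BJ)/def2-SVP in the gas phase; every other level enters as a single point on those geometries. How high is the barrier of this ring closure, and how does the number differ from one level to another? The convention comes before any value: unless something else is named, an energy here is an electronic energy at B3LYP-D3(BJ)/def2-SVP in the gas phase, and a barrier is counted from the separated molecules.

The shifts are taken with the change of basis set at the start of the list. For this saddle point, going from B3LYP-D3(BJ)/def2-SVP to B3LYP-D3(BJ)/def2-TZVP//B3LYP-D3(BJ)/def2-SVP, in electronic energy in the gas phase, raises the barrier, counted from the separated molecules, by 1.7 kcal/mol. The next level keeps the basis set of the geometry: going from B3LYP-D3(BJ)/def2-SVP to PBE0-D3(BJ)/def2-SVP//B3LYP-D3(BJ)/def2-SVP, in electronic energy in the gas phase, lowers the barrier, counted from the separated molecules, by 1.9 kcal/mol. For the remaining level, going from B3LYP-D3(BJ)/def2-SVP to ωB97X-D/6-311+G(d,p)//B3LYP-D3(BJ)/def2-SVP, in electronic energy in the gas phase, raises the barrier, counted from the separated molecules, by 4.2 kcal/mol.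

What are the barriers themselves, in the same order of levels? In the calculation, the barrier in electronic energy above the separated molecules in the gas phase, always with the saddle point and the minima on both sides as optimised at B3LYP-D3(BJ)/def2-SVP, comes to 4.7 kcal/mol at B3LYP-D3(BJ)/def2-SVP, 6.3 kcal/mol at B3LYP-D3(BJ)/def2-TZVP, 2.8 kcal/mol at PBE0-D3(BJ)/def2-SVP and 8.8 kcal/mol at ωB97X-D/6-311+G(d,p).

The energy of the ring relative to the two separate ketenes is the other open quantity. The geometry's own level yields a reaction energy of -41.8 kcal/mol in electronic energy between the separate, relaxed molecules of the two sides at B3LYP-D3(BJ)/def2-SVP in the gas phase. The single point that changes the basis set gives a reaction energy of -36.4 kcal/mol in electronic energy between the separate, relaxed molecules of the two sides at B3LYP-D3(BJ)/def2-TZVP//B3LYP-D3(BJ)/def2-SVP in the gas phase. Next comes a reaction energy of -49.7 kcal/mol in electronic energy between the separate, relaxed molecules of the two sides at PBE0-D3(BJ)/def2-SVP//B3LYP-D3(BJ)/def2-SVP in the gas phase. The list closes with a reaction energy of -43.5 kcal/mol in electronic energy between the separate, relaxed molecules of the two sides at ωB97X-D/6-311+G(d,p)//B3LYP-D3(BJ)/def2-SVP in the gas phase.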